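`[H]/N=[C:3](/C(N)=O)[NH:5][C:7](O)=[O:2]`

Student: How high is the barrier when C3 moves from N5 to O2 in `[H]/N=C(\NC(=O)O)C(N)=O`, and what does the transition state look like?

Tutor: Let us begin where a forecaster began who saw only the drawn structures. The forecaster pictured the step as an intramolecular shift of the amidine carbon from one end of the carbamic acid unit to the other. The forecaster reasoned that a small cyclic shift in a neutral closed-shell molecule should be costly, since the orbital overlap in the ring would be poor and the breaking carbon-nitrogen bond would be a strong, conjugated one. It reasoned that the groups on the migrating carbon could carry some partial positive charge, so that the cost should come out somewhat reduced. The forecaster thought that going from a nitrogen linkage to an oxygen linkage should be uphill. The saddle point was therefore expected to be central, with the breaking bond stretched beyond its normal length and the forming bond expected to be still long.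

Now read the structures yourself. In the labelled reactant `[H]/N=[C:3](/C(N)=O)[NH:5][C:7](O)=[O:2]`, C3 carries an imine nitrogen, a carboxamide group and N5. N5 is joined to C7, and C7 bears a hydroxyl group and the doubly bonded O2. In the product `[H]/N=[C:3](/C(N)=O)[O:2]/[C:7](O)=[N:5]/[H]`, C3 is attached to O2, and N5 keeps its hydrogen. So C3-O2 forms and N5-C3 breaks. N5-C7 rises to a double bond, and C7-O2 drops to a single bond. The atoms C3, N5, C7 and O2 close a ring of four atoms at the transition state.

Geometry comes next. The bond to be given up starts with an N5-C3 distance of 1.39 Å at the reactant end of the path, and the optimised saddle point has an N5-C3 distance of 1.86 Å at the transition state. On this bond, the forecast of 1.85 Å for N5-C3 came out 0.01 Å too short, which counts as a hit. The new contact shows a C3-O2 distance of 1.71 Å, against a C3-O2 distance of 1.37 Å at the product end of the path. The blind forecast of 1.95 Å for C3-O2 at the transition state came out 0.24 Å too long.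

How far have the bonds come at that point? A word on terms: by bond order is meant the Wiberg bond order in the IAO basis, by charge the IAO charge. The ring contains a C3-O2 bond order of 0.53 at the transition state and an N5-C3 bond order of 0.46. The pivot unit has an N5-C7 bond order of 1.48 and a C7-O2 bond order of 1.24. In terms of progress, on average the two forming and breaking bonds stand at 56% of their change in bond order, and the calculation assigns a synchronicity of 0.95 at the transition state. As to where the saddle point lies, the blind forecast that the transition state would be central holds: the saddle point is central.

Finally the energy, with the convention stated once: unless something else is named, an energy here is an electronic energy at B3LYP-D3(BJ)/def2-SVP in the gas phase, and a barrier is counted from the minimum at the reactant end of the path. The product end of the path brings a 35.8 kcal/mol reaction energy in electronic energy between the minima at the two ends of the path at B3LYP-D3(BJ)/def2-SVP in the gas phase. For the climb itself the calculation finds a barrier in electronic energy above the minimum at the reactant end of the path at B3LYP-D3(BJ)/def2-SVP in the gas phase that comes to 66.0 kcal/mol. Concerning that height, the blind forecast of 42.0 kcal/mol for the barrier in electronic energy above the minimum at the reactant end of the path at B3LYP-D3(BJ)/def2-SVP in the gas phase came out 24.0 kcal/mol too low.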